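Student: In `CS(=O)(=O)[C-:6]([N+:8](C)=[CH2:2])[C:5](C(F)F)=[O:3]>>CS(=O)(=O)[C:6]1=[C:5](C(F)F)[O:3][CH2:2][N:8]1C`, which bonds have to change, and how high is the barrier?

Tutor: Take the new bond to begin with: C2-O3 forms, joining the methylene end to the carbonyl oxygen. No bond is drawn as broken outright. As drawn, N8-C2 drops to a single bond, C5-O3 drops to a single bond, and C6-C5 rises to a double bond.

The step drawn here, read from left to right, is a ring closure of an acyl azomethine ylide to a 4-oxazoline.

Now look at what sits on these atoms. C6 carries the formal negative charge and the methanesulfonyl group. It is bonded to N8, which carries the formal positive charge and a methyl group. C5 carries the difluoromethyl group. The product holds a five-membered ring.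

That leaves several open questions. How far apart are C2 and O3 at the saddle point? How far has the new bond come there, and what has happened meanwhile to the bonds around it? Does the path pass through a separate stage on its way to the ring?

Begin with the distance. The optimised saddle point, with a single imaginary frequency of 298i cm-1, has C2-O3 at 1.98 Å at the transition state. The finished ring has C2-O3 at 1.45 Å at the product end of the path.

For the progress of each bond we need a measure. By bond order is meant the Wiberg bond order in the IAO basis, by charge the IAO charge, at B3LYP-D3(BJ)/def2-SVP. The saddle point shows C2-O3 with a bond order of 0.41 at the transition state. Beside it the calculation has N8-C2 with a bond order of 1.42, C5-O3 with a bond order of 1.43 and C6-C5 with a bond order of 1.43. C2-O3 stands at 39% of its change in bond order.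

Where does that place the saddle point between the two ends? The transition state is early, and the path runs in one stage.

What about the charge on the two atoms that are bonding? The structure at the start has -0.09 e on C2 at the reactant end of the path beside -0.46 e on O3. Next come 0.00 e on C2 at the transition state and -0.41 e on O3.

Now your second question: how high is the climb? Energies are given in free energy (low modes after Grimme, 1 M) at ωB97M-V/def2-TZVP//B3LYP-D3(BJ)/def2-SVP in the gas phase and a barrier is counted from the minimum at the reactant end of the path, unless something else is named. The calculation gives a barrier of 2.9 kcal/mol in free energy (low modes after Grimme, 1 M) above the minimum at the reactant end of the path at ωB97M-V/def2-TZVP//B3LYP-D3(BJ)/def2-SVP in the gas phase.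

Does a surrounding medium alter that climb? Going from the gas phase to the SMD (solvation model based on density) continuum model of acetonitrile at B3LYP-D3(BJ)/def2-SVP, in electronic energy, raises the barrier, counted from the reactant at its lowest located minimum, by 2.2 kcal/mol.

And where does the step end? The closed ring comes out with a reaction energy of -13.4 kcal/mol in free energy (low modes after Grimme, 1 M) between the minima at the two ends of the path at ωB97M-V/def2-TZVP//B3LYP-D3(BJ)/def2-SVP in the gas phase.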